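`Cc1cccc[c:8]1[O:5]/[C:7](C)=[N:9]/C`

C8-N9 has to form and C8-O5 has to break. The aryl ring moves from O5 to N9 in the same step. O5-C7 rises to a double bond, and C7-N9 drops to a single bond. That much can be read off the drawn structures, and a sceptic grants nothing beyond it.

Two reactions are on the bench of the mind here: the methyl member `C/[N:9]=[C:7](\C)[O:5][c:8]1ccccc1C` and the fluoro member `C/[N:9]=[C:7](\C)[O:5][c:8]1ccccc1F`. They differ in one group, and it stands on the ring carbon next to C8. The group sits on no atom that gains or loses a bond, yet its neighbour C8 is the atom at which both C8-N9 and C8-O5 change. What has to be known? Does the swap of this one group touch the barrier? Does it touch the transition state, and does it touch the end of the step? Each question needs its own number.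

What follows is electronic energy at ωB97M-V/def2-TZVP on geometries from B3LYP-D3(BJ)/def2-SVP in the gas phase wherever nothing else is named, with each barrier counted from the reactant at its lowest located minimum. For the barrier of the rearrangement, going from the fluoro member to the methyl member raises the barrier in electronic energy above the reactant at its lowest located minimum at ωB97M-V/def2-TZVP//B3LYP-D3(BJ)/def2-SVP in the gas phase by 1.3 kcal/mol, from 41.2 kcal/mol to 42.5 kcal/mol.

The next thing to inspect is the transition state of each member. By bond order is meant the Wiberg bond order in the IAO basis, by charge the IAO charge, at B3LYP-D3(BJ)/def2-SVP. Which atom comes up for inspection? The changed group stands beside C8, the carbon that has to exchange one partner for another. At that atom the calculation has a charge of 0.23 e on C8 at the transition state of the methyl member, beside a charge of 0.21 e on C8 at the transition state of the fluoro member.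

What of the bond that has to break? Its other end is O5, which carries a charge of -0.41 e on O5 at the transition state of the methyl member, beside a charge of -0.39 e on O5 at the transition state of the fluoro member.

And the bond that has to form? Its other end is N9, with a charge of -0.24 e on N9 at the transition state of the methyl member, beside a charge of -0.22 e on N9 at the transition state of the fluoro member.

Charges alone leave open how far the bonds themselves have travelled, and that has to be asked separately. The mean share of their change in bond order that the two forming and breaking bonds have made at the transition state of the fluoro member, 46%, and that at the transition state of the methyl member, 47%, are about the same. Where on the path does each saddle point stand? The transition state is central in both members.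

How evenly do the two bonds change? The computed saddle points have a synchronicity of 0.95 at the transition state of the methyl member and a synchronicity of 0.90 at the transition state of the fluoro member.

Where does the step end, once the ring has arrived on N9? The reaction energy in electronic energy between the separate, relaxed molecules of the two sides at ωB97M-V/def2-TZVP//B3LYP-D3(BJ)/def2-SVP in the gas phase for the fluoro member, -20.1 kcal/mol, and that for the methyl member, -19.4 kcal/mol, are about the same.

One question remains for the doubter: how much of the barrier comparison hangs on the method behind the energies? The barrier in electronic energy above the reactant at its lowest located minimum at B3LYP-D3(BJ)/def2-SVP in the gas phase for the fluoro member, 40.7 kcal/mol, and that for the methyl member, 41.5 kcal/mol, are about the same.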